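What does the step `CC[CH2:5][S:1][S@:7](C(C)(C)C)=[O:6]>>CC[CH:5]=[S:1].CC(C)(C)[S:7][OH:6]` do to its bonds, and how high is its barrier?

C5 of the reactant `CC[CH2:5][S:1][S@:7](C(C)(C)C)=[O:6]` carries an ethyl group and two hydrogens, H5 among them, and its fourth bond goes to S1. S1 has two neighbours and links C5 to S7. S7 is a stereocentre and bears a tert-butyl group, the doubly bonded O6 and S1. H5 therefore stands on the carbon attached to S1, and O6 stands on the other sulfur attached to S1.

As drawn, from left to right, this step is a syn elimination of a thiosulfinate over five centres, giving a thiocarbonyl compound and a sulfenic acid.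

Two bonds break, H5-C5 and S1-S7, and one forms, H5-O6. At the saddle point the reacting atoms form a ring of five atoms. In the thiocarbonyl product `CC[CH:5]=[S:1]`, C5-S1 rises to a double bond, C5 bears the ethyl group and one hydrogen, and S1 has C5 as its sole neighbour. In the sulfenic acid `CC(C)(C)[S:7][OH:6]`, S7-O6 drops to a single bond, S7 bears the tert-butyl group, and O6 bears the former H5.

Both barriers are electronic energies in the gas phase, counted from the reactant at its lowest located minimum, on geometries from B3LYP-D3(BJ)/def2-SVP. From B3LYP/def2-SVP to B3LYP-D3(BJ)/def2-SVP this step's barrier goes from 17.1 kcal/mol to 17.6 kcal/mol: by +0.5 kcal/mol. Eight of ten of the 96 steps of its class computed alike show a move between +0.1 kcal/mol and +1.9 kcal/mol, with a median of +0.7 kcal/mol: this step lies inside that span. Here the allowance outweighs the class's median move, +0.7 kcal/mol; the class's median added to the barrier at B3LYP/def2-SVP estimates the barrier at B3LYP-D3(BJ)/def2-SVP for a next step computed alike, 1.2 kcal/mol being the allowance: in eight of ten cases or more a counted step stayed within the allowance. Left as they are, this step's two barriers are 0.5 kcal/mol apart; with the median added the sum reads 17.8 kcal/mol and misses by 0.2 kcal/mol: within the allowance. This step is one of the 96 steps counted. A basis as small as def2-SVP describes oxidised sulfur poorly. On the same geometries the more reliable ωB97M-V/def2-TZVP gives this step a barrier of 27.7 kcal/mol.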